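Difluoromethyl member: `C/[C:7](=[CH:5]/[CH:2]=[N:1]/C(F)F)[O:8][SiH:6](C)C>>C[C:7](/[CH:5]=[CH:2]\[N:1](C(F)F)[SiH:6](C)C)=[O:8]`. Ethyl member: `CC/[N:1]=[CH:2]/[CH:5]=[C:7](/C)[O:8][SiH:6](C)C>>CC[N:1](/[CH:2]=[CH:5]\[C:7](C)=[O:8])[SiH:6](C)C`.

Taken from left to right as drawn, the one reaction is a 1,5-shift of a silyl group from oxygen to nitrogen and so is the other.

Same in both reactions: one open chain, N1, C2, C5, C7, O8, with a methyl group on C7, and one dimethylsilyl group with Si6 as its silicon. The labels mean the same atoms in each member. On the left-hand side of each stands this chain with Si6 bonded to O8, and N1 as an imine nitrogen at the other end. On the right-hand side stands the chain with Si6 bonded to N1, and O8 as the oxygen of a ketone at C7. Bonds, for both members at once: N1-Si6 is new on the right-hand side, and O8-Si6 is gone. Within the chain, as drawn, C2-C5 rises to a double bond, C7-O8 rises to a double bond, N1-C2 drops to a single bond and C5-C7 drops to a single bond.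

Now the one changed group. In the difluoromethyl member it is a carbon with two fluorines and a hydrogen; in the ethyl member it is a methylene carbon carrying a methyl. Either way that carbon is bonded directly to N1, so the group stands on an atom whose bonds change. On the left-hand side N1 holds it beside its double bond to C2; on the right-hand side N1 holds it beside Si6 and C2.

A reaction energy is, for both members, the difference between the reactant and the product, each at its lowest located minimum, left-hand side subtracted from right-hand side; what is compared throughout is the electronic reaction energy at B3LYP-D3(BJ)/def2-SVP; in the solvent model no structure is relaxed again: reactants and products stand as optimised in the gas phase; lower means further towards the negative; at 1.0 kcal/mol or less apart, two reaction energies are too close to call.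

In the gas phase, -0.8 kcal/mol is computed as the reaction energy of the difluoromethyl member, -2.1 kcal/mol as that of the ethyl member; the ethyl member's reaction energy is the lower of the two, by 1.3 kcal/mol.

The difluoromethyl member has a reaction energy of -1.0 kcal/mol in a conductor-like polarizable continuum model of toluene, the ethyl member one of -2.9 kcal/mol; the ethyl member's reaction energy is the lower of the two, by 1.9 kcal/mol.

The difference, the ethyl member's reaction energy less the difluoromethyl member's, is what a formal exchange would cost or give: the ethyl member's reaction forwards together with the difluoromethyl member's backwards.

Between the gas phase and the conductor-like model of toluene the shifts in reaction energy are -0.2 kcal/mol for the difluoromethyl member, -0.8 kcal/mol for the ethyl member; with its sign, the difference is -1.3 kcal/mol before and -1.9 kcal/mol after the change, 0.6 kcal/mol apart.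

From 35 reactions of this class 32 pairs were formed and counted: a pair's difference changes by a median of 0.3 kcal/mol, against 0.6 kcal/mol for a reaction energy alone, both as sizes; in eight pairs out of ten the change is 0.6 kcal/mol or less; of 20 pairs with a lower member in the gas phase, that member is still the lower in the conductor-like model of toluene in 19, the other one in none, and the call is too close in 1; this pair was itself counted.

On a further pair from this class, the difference in the conductor-like model of toluene can be put equal to the one in the gas phase, a rule that is off by 0.6 kcal/mol or less eight times out of ten; the ranking is kept in 19 of 20 ranked pairs; single reaction energies are shifted at least twice as much, 0.6 kcal/mol against 0.3 kcal/mol in the median; whether the continuum model is right in itself, these counts do not say.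

For this pair the rule is off by 0.6 kcal/mol, a miss within the 0.6 kcal/mol that covers eight pairs in ten; in the gas phase as in the conductor-like model of toluene, the lower reaction energy belongs to the ethyl member.

How often such an estimate holds was counted on some computed cases of the class; for further cases it may hold less often.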